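In `O=[N+]([O-])c1ccc([C:8]#[N+:1][CH2-:4])cc1.FC(F)[C:7]#[CH:5]>>O=[N+]([O-])c1ccc([C:8]2=[N:1][CH2:4][CH:5]=[C:7]2C(F)F)cc1`, the drawing puts a para-nitrophenyl ring on C8, a difluoromethyl group on C7, a single hydrogen on C5 and two hydrogens on C4. As drawn, from left to right, this step is a 1,3-dipolar cycloaddition of a nitrile ylide to an alkyne. On the left stand two molecules. The ylide, `[CH2-:4][N+:1]#[C:8]c1ccc([N+](=O)[O-])cc1`, has a chain of three heavy atoms, C8, N1 and C4: C8 is triply bonded to N1, N1 carries a formal positive charge, and C4, a methylene end, carries a formal negative charge. The nitro group stands para to C8 on the benzene ring. The alkyne, `[CH:5]#[C:7]C(F)F`, has three carbons in a row, with C7 triply bonded to C5; C5 is the terminal carbon, and C7 links the triple bond to the carbon that bears two fluorines. On the right stands one neutral molecule, `O=[N+]([O-])c1ccc([C:8]2=[N:1][CH2:4][CH:5]=[C:7]2C(F)F)cc1`, with a ring of five atoms: C8, N1, C4, C5 and C7. Two bonds are new on the product side: C8-C7 forms between the aryl-bearing end of the ylide and the substituted alkyne carbon, and C4-C5 forms between the methylene end and the terminal alkyne carbon. No pair of atoms comes apart: what is gone is one bond of each triple bond. C8-N1 and C7-C5 are each drawn triple on the left and double on the right. The aryl ring on C8 and the difluoromethyl group on C7 stand on neighbouring ring atoms, and C4 is the one ring carbon with no double bond. Only the level of the energy changes: the geometries are those of B3LYP-D3(BJ)/def2-SVP; reaction energies are differences between the separate, relaxed molecules of the two sides; the energies are electronic, in the gas phase. From B3LYP-D3(BJ)/def2-SVP to ωB97M-V/def2-TZVP this step's reaction energy goes from -98.1 kcal/mol to -101.0 kcal/mol: a shift of -2.9 kcal/mol. Within the class, over 296 counted steps, the shift has its median at -2.9 kcal/mol; -4.5 kcal/mol to -2.2 kcal/mol holds eight of ten; this step, one of those counted, lies inside that span. For a further step of this class, the estimate of the reaction energy at ωB97M-V/def2-TZVP is the value at B3LYP-D3(BJ)/def2-SVP less 2.9 kcal/mol; the margin is 1.6 kcal/mol, that span's farthest reach from its median; it is the shift's spread that the margin measures: how near either level comes to the true value is another matter. On this step -98.1 kcal/mol less 2.9 kcal/mol gives -101.0 kcal/mol, which is the value computed at ωB97M-V/def2-TZVP to the tenth.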